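`O=[C:4]=[CH:6]F.Clc1ccccc1[CH:7]=[O:2]`

The bonds C6-C7, C4-O2, C6-C4 and C7-O2 are the four that change in this reaction: `O=[C:4]=[CH:6]F.Clc1ccccc1[CH:7]=[O:2]>>O=[C:4]1[C@H:6](F)[C@H:7](c2ccccc2Cl)[O:2]1`. The step drawn here, read from left to right, is a [2+2] cycloaddition of a ketene with a carbonyl compound to a beta-lactone.

What are the two molecules? The ketene `O=[C:4]=[CH:6]F` is an open chain. Its central carbon, C4, carries a terminal oxygen through one double bond and C6 through another. C6 stands at the end of the chain and bears a fluorine and a hydrogen.

The carbonyl compound `Clc1ccccc1[CH:7]=[O:2]` is an aromatic aldehyde. C7 bears a hydrogen and a carbon of the benzene ring, and it has a double bond to O2. The chlorine sits on the neighbouring ring carbon.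

Which bonds are new? Two bonds form, each joining an atom of the ketene to an atom of the aldehyde. C6-C7 is a new carbon-carbon bond, and C4-O2 is a new carbon-oxygen bond.

What becomes of the double bonds? C6-C4 drops to a single bond, and C7-O2 drops to a single bond. The double bond from C4 to the terminal oxygen stands in the drawing on both sides.

Does anything leave? Every atom of both molecules appears in the product, and neither side carries a formal charge.

What does the product `O=[C:4]1[C@H:6](F)[C@H:7](c2ccccc2Cl)[O:2]1` hold that neither molecule held? It holds a ring of four atoms, C4, C6, C7 and O2, with C4 as its carbonyl carbon. C6 and C7 are now stereocentres: C6 bears the fluorine, and C7 bears the chlorinated benzene ring.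

The geometries come from B3LYP-D3(BJ)/def2-SVP; the barriers, electronic energies in the gas phase, count from the separated molecules.

12.0 kcal/mol at M06-2X/def2-TZVP, 11.4 kcal/mol at ωB97M-V/def2-TZVP: this step's barrier moves by -0.6 kcal/mol between the two. Of its class 357 steps are computed alike: for them that move has a median of -0.9 kcal/mol, and eight of ten lie between -1.3 kcal/mol and 0.0 kcal/mol: this step lies inside that span. In eight of ten or more of these steps the class's median, added to the barrier at M06-2X/def2-TZVP, gave the barrier at ωB97M-V/def2-TZVP to within 0.9 kcal/mol: on a next step of the class computed alike allow for that much. For this step too the sum came within the allowance: 11.1 kcal/mol, 0.3 kcal/mol from its barrier at ωB97M-V/def2-TZVP.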